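`C=C/[CH:5]=[N+:4](/C)[O-:3].COC[C:1]#[CH:6]`

The ring of atoms in which the bonds change has five members at the saddle point: C5, N4, O3, C1 and C6. Its atoms come from two molecules, in this reaction: `C=C/[CH:5]=[N+:4](/C)[O-:3].COC[C:1]#[CH:6]>>C=C[C@H:5]1[N:4](C)[O:3][C:1](COC)=[CH:6]1`

As drawn, from left to right, this step is a 1,3-dipolar cycloaddition of a nitrone to an alkyne.

What does the nitrone bring to that ring? It brings three atoms in a row: C5, N4 and O3. C5 carries one hydrogen and a vinyl group, and a double bond joins it to N4. N4 carries a methyl group and a formal positive charge. O3 is bonded to N4 alone and carries a formal negative charge. The double bond of the vinyl group lies outside the labelled atoms and stands unchanged on both sides of the arrow.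

What does the alkyne bring? It brings two atoms, C1 and C6, joined by a triple bond. C6 is the terminal carbon and carries one hydrogen. C1 carries a methoxymethyl group: a methylene carbon, then an ether oxygen, then a methyl group.

Which atom meets which? Two bonds form. The new bond C5-C6 joins the carbon of the nitrone to the terminal carbon of the alkyne. The new bond O3-C1 joins the oxygen of the nitrone to the alkyne carbon with the methoxymethyl group.

What becomes of the bonds already there? C5-N4 drops to a single bond. C6-C1 drops to a double bond.

What is new in the product? The two new bonds close a five-membered ring in which nitrogen and oxygen are neighbours, and neither carries a formal charge. C5 is drawn as a stereocentre, with its hydrogen and vinyl group kept.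

In this class two molecules meet at the saddle point; level, geometries and harmonic frequencies: B3LYP-D3(BJ)/def2-SVP, gas phase; both barriers count from the separated molecules. Vibrations keep half a quantum each even at absolute zero: the zero-point energy; its change on the way to the saddle point goes into the barrier. A correction of +0.9 kcal/mol leads from 9.0 kcal/mol in electronic energy to 9.9 kcal/mol with zero-point energy. Four in five of 203 counted reactions of the class show a correction from +0.8 kcal/mol to +1.4 kcal/mol, median +1.1 kcal/mol. For a further reaction of the class: its electronic barrier plus 1.1 kcal/mol, margin 0.3 kcal/mol: enough in at least four of five counted reactions. 9.0 kcal/mol plus 1.1 kcal/mol makes 10.1 kcal/mol; computed: 9.9 kcal/mol; the gap, 0.2 kcal/mol, lies inside the margin.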